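What happens to the bonds along the path of `CC[S:1]C.N#Cc1cccc([C:6](=[O:7])[O:9][OH:5])c1>>CC[S@@:1](C)=[O:5].N#Cc1cccc([C:6]([OH:7])=[O:9])c1`, and where on that path does the transition state lie?

S1-O5 forms, H5-O7 forms, O5-H5 breaks and O5-O9 breaks. Two molecules stand on the left. One is `CC[S:1]C`, a sulfide in which S1 carries a methyl group and an ethyl group and has no bond to oxygen. The other is `N#Cc1cccc([C:6](=[O:7])[O:9][OH:5])c1`, a peracid on a benzene ring that also bears a cyano group. In it a chain of atoms runs from C6 through O9 and O5 to H5, and O7 is the doubly bonded oxygen on C6. On the right, `CC[S@@:1](C)=[O:5]` has O5 on S1, and `N#Cc1cccc([C:6]([OH:7])=[O:9])c1` is the carboxylic acid, with the former H5 on O7. So O5 passes from O9 to S1, and H5 passes from O5 to O7. The drawing shows more at C6: O9-C6 rises to a double bond and C6-O7 drops to a single bond.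

As drawn, from left to right, this step is an oxidation of a sulfide or thiophene at sulfur by a peracid.

Still open are the place of the transition state, its height and the order in which the bonds change. To follow the bonds along the path, by bond order is meant the Wiberg bond order in the IAO basis. For the energies, barriers are counted from the complex of the two partners; unless something else is named they are given in electronic energy, in the gas phase, at B3LYP-D3(BJ)/def2-SVP.

Where does the transition state lie? The transition state comes at 30% of the stretch of the path in which the bonds change, and judged by how far the bond changes have come, the transition state is early. The atoms to look at there are S1, O5 and O9, with H5 beside O5 and O7. 30% into the stretch of the path in which the bonds change, the electronic energy at B3LYP-D3(BJ)/def2-SVP in the gas phase stands at 12.0 kcal/mol above the complex of the two partners; S1-O5 is 2.23 Å long (bond order 0.40), H5-O7 is 1.74 Å long (0.11), O5-H5 is 1.00 Å long (0.75), O5-O9 is 1.77 Å long (0.55). Which has come further at the transition state, O5-H5 or the other two bonds at O5? O5-O9 is further along than O5-H5 at the transition state, and S1-O5 is further along than O5-H5 at the transition state.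

How high is the climb? The calculation gives a barrier in electronic energy above the complex of the two partners at B3LYP-D3(BJ)/def2-SVP in the gas phase that comes to 12.0 kcal/mol. Beside it stands a barrier in electronic energy above the complex of the two partners at ωB97M-V/def2-TZVP//B3LYP-D3(BJ)/def2-SVP in the gas phase that comes to 18.6 kcal/mol.

Do the bonds change together or one after the other? Along the path O5-O9 changes before O5-H5, and along the path O5-H5 lags behind S1-O5. Along the path the bonds change in one stage. What of the two bonds at H5, O5-H5 and H5-O7? Along the path H5-O7 and O5-H5 change together. At what point does each bond at O5 reach the midpoint of its change? O5-O9 reaches half of its change at 36% of the stretch of the path in which the bonds change, S1-O5 reaches half of its change at 47% of that stretch, and O5-H5 reaches half of its change at 92% of that stretch.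

The atom to look at next is H5, with its bonds to O5 and O7. 75% into the stretch of the path in which the bonds change, the electronic energy at B3LYP-D3(BJ)/def2-SVP in the gas phase stands at 0.4 kcal/mol below the complex of the two partners; S1-O5 is 1.74 Å long (bond order 0.89), H5-O7 is 1.61 Å long (0.21), O5-H5 is 1.06 Å long (0.64), O5-O9 is 2.21 Å long (0.10). At 75% of that stretch the path is not yet at its end: the energy there lies 44.0 kcal/mol above the minimum at the product end of the path. Overall the step has a -44.4 kcal/mol reaction energy in electronic energy between the minima at the two ends of the path at B3LYP-D3(BJ)/def2-SVP in the gas phase. The def2-SVP basis is too small for the bonds of oxidised sulfur. This step's reaction energy is better taken from ωB97M-V/def2-TZVP, which on the same geometries gives -55.1 kcal/mol.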